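`COc1cc(OC)cc(N2CCN([C:9](=O)[c:7]3on[c:3]([CH3:8])[c:6]3-[c:1]3[cH:2]ccc[c:5]3[F:4])CC2)c1`

Begin with the rings, and walk along the chain from its far end. A benzene ring with methoxy groups at its meta positions sits on a nitrogen of a piperazine ring. The opposite piperazine nitrogen carries a carbonyl group, and the carbon of that amide, C9, is bonded to C7 of an isoxazole ring. In the isoxazole, C7 is bonded to the ring oxygen, C3 to the ring nitrogen, and C6 lies between C7 and C3. From C6 a single bond runs to C1 of a benzene ring with a fluorine at its ortho position. Here is the whole molecule: `COc1cc(OC)cc(N2CCN([C:9](=O)[c:7]3on[c:3]([CH3:8])[c:6]3-[c:1]3[cH:2]ccc[c:5]3[F:4])CC2)c1`.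

Behind both energies and geometries stands OrbMol v2, a neural network potential. Which part moves when you follow it? What happens here is the passage of two joined aromatic rings through a common plane. The piperazine and the dimethoxyphenyl ring ride along at the end of the amide, several bonds from the moving part.

And what flanks the axis? Of the four atoms beside the axis, C7 bears an acyl carbon, C3 bears a methyl group, C5 bears a fluorine and C2 bears a hydrogen. What happens when the rings share a plane? In the flat form C7 lines up with C2, and C3 with C5.

The drawing leaves you four questions. How far do the rings lean apart at rest? The twist about C6-C1 runs from about 55° through 1° at the saddle point to about 55°. The torsion angle C7-C6-C1-C5 measures -179° in the transition state.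

Which edge of the passage carries the tighter contact? At the saddle point, where C7 meets C2, C9···H2 is down to 2.26 Å. On the edge where C3 faces C5, the closest contact at the saddle point is H8···F4 at 2.37 Å.

Does the frame give way? Before the turn C6-C1 is 1.47 Å, at the saddle point 1.49 Å, after the turn 1.47 Å. At the transition state the angle C6-C1-C5 comes to 125°; it is 121° before the turn and 121° after the turn.

And what does the passage cost you? Gas-phase electronic energy is meant, measured from the first minimum. Getting through takes a 7.4 kcal/mol barrier. The path was traced from one initial conformer. The step ends 1.2 kcal/mol above its start, and you read off 6.2 kcal/mol for the reverse step.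

The potential mimics ωB97M-V with def2-TZVPD. And what about going round the other way, with the edges exchanged? The passage with C7 facing C5 was not computed.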